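Begin with what the drawing shows. In `[H]/N=[CH:8]\[C@@H:1](O)[C:9](=O)[OH:5]` the carbon C1 bears a hydroxyl group and sits between two carbons: C8, the carbon of the imine group, and C9, the carbon of the carboxylic acid group. O5 is the hydroxyl oxygen of that acid and is bonded to C9. The products are `O=[C:9]=[CH:1]O` and `[H]/N=[CH:8]\[OH:5]`, and reading the labels across tells which bonds must change. O5 ends up on the imine carbon, so C8-O5 forms. The imine carbon leaves its neighbour, so C1-C8 breaks. The acid gives up its hydroxyl oxygen, so C9-O5 breaks. Between the two carbons that stay joined, C1-C9 rises to a double bond. The four reacting atoms C1, C8, O5 and C9 form a ring of four atoms at the saddle point.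

What has to be known before any height is quoted? One has to know where the geometries come from and what kind of energy is meant. The saddle point and the minima on both sides of it were optimised at B3LYP-D3(BJ)/def2-SVP; every other level named below is a single point on those geometries. The convention is this: unless something else is named, an energy here is an electronic energy at B3LYP-D3(BJ)/def2-SVP in the gas phase, and a barrier is counted from the minimum at the reactant end of the path.

How high is the climb at the geometry's own level? The calculation gives a barrier of 80.4 kcal/mol in electronic energy above the minimum at the reactant end of the path at B3LYP-D3(BJ)/def2-SVP in the gas phase. And where does the path end? It ends with a reaction energy of 37.8 kcal/mol in electronic energy between the minima at the two ends of the path at B3LYP-D3(BJ)/def2-SVP in the gas phase.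

What happens to these numbers when the same functional is taken without its dispersion term? The calculation then gives a barrier of 80.6 kcal/mol in electronic energy above the minimum at the reactant end of the path at B3LYP/def2-SVP//B3LYP-D3(BJ)/def2-SVP in the gas phase. As for the shift, going from B3LYP-D3(BJ)/def2-SVP to B3LYP/def2-SVP//B3LYP-D3(BJ)/def2-SVP, in electronic energy in the gas phase, moves the barrier, counted from the minimum at the reactant end of the path, by 0.2 kcal/mol, which counts as about the same. The end of the path comes out as a reaction energy of 35.7 kcal/mol in electronic energy between the minima at the two ends of the path at B3LYP/def2-SVP//B3LYP-D3(BJ)/def2-SVP in the gas phase.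

What does the other functional, with its own basis set, make of the same saddle point? Here the calculation gives a barrier of 84.9 kcal/mol in electronic energy above the minimum at the reactant end of the path at ωB97M-V/def2-TZVP//B3LYP-D3(BJ)/def2-SVP in the gas phase, and for the end of the path a reaction energy of 39.2 kcal/mol in electronic energy between the minima at the two ends of the path at ωB97M-V/def2-TZVP//B3LYP-D3(BJ)/def2-SVP in the gas phase. How does that barrier stand against the geometry's own level? For this saddle point, going from B3LYP-D3(BJ)/def2-SVP to ωB97M-V/def2-TZVP//B3LYP-D3(BJ)/def2-SVP, in electronic energy in the gas phase, raises the barrier, counted from the minimum at the reactant end of the path, by 4.6 kcal/mol.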